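`[O:8]=[CH2:1].N[C:4](=O)[OH:6]`

Two bonds have to be made and one broken in this case: C1-O6 forms, C4-O8 forms, and C4-O6 breaks. The partners are formaldehyde, `[O:8]=[CH2:1]`, and carbamic acid, `N[C:4](=O)[OH:6]`; the product is `N[C:4](=O)[O:8][CH2:1][OH:6]`. Read off the drawn structures, the hydroxyl oxygen O6 leaves the carbamoyl carbon C4 and ends on the methylene carbon C1, while the carbonyl oxygen O8 of formaldehyde takes the place that O6 vacated at C4. The hydrogen on O6 stays on O6 throughout, so no proton is moved. The carbon-oxygen double bond of formaldehyde, C1-O8, drops to a single bond in the product. The four reacting atoms C1, O8, C4 and O6 make up a ring of four atoms at the transition state, and each of the changing bonds is an edge of that ring.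

The drawn structures leave several matters open. Does the exchange pass through an intermediate, or is there a single passage? Where on the path does the transition state lie? How far has each of the three bonds come at given points of the path? How high is the barrier?

On the form of the path, the calculation finds that the path has a single stage. Some conventions are needed for what comes next. For the energies, the level is B3LYP-D3(BJ)/def2-SVP in the gas phase and the energies are given in electronic energy, unless something else is named; a barrier is counted from the complex of the two partners. For the bonds, the bond orders are of Wiberg's kind, in the IAO basis.

The path is then followed from the reactant end. On the way up, the items to inspect are the contact of O6 with the methylene carbon, the distance of O8 from the carbamoyl carbon, and the state of the bond that still holds O6 to C4. The calculation gives that at 24% of the stretch of the path in which the bonds change the electronic energy at B3LYP-D3(BJ)/def2-SVP in the gas phase is 40.8 kcal/mol above the complex of the two partners, with C1-O6 at 1.86 Å (bond order 0.30), C4-O8 at 2.14 Å (0.09), C4-O6 at 1.55 Å (0.75).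

The position of the saddle point is the next question. According to the calculation, the transition state lies at 42% of the stretch of the path in which the bonds change, and judged by how far the bond changes have come, the transition state is central.

How the three bond changes are distributed over the path is described here only by the position at which each reaches the midpoint of its own change. In the calculation, C1-O6 reaches half of its change at 37% of the stretch of the path in which the bonds change. For the bond that is given up, C4-O6 reaches half of its change at 43% of that stretch. For the second new bond, C4-O8 reaches half of its change at 56% of that stretch. The calculation does not settle a sequence among these three, and none is claimed in this discussion.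

Beyond the saddle point the same three edges of the ring are inspected again, now with attention to what remains between C4 and O6 and to what O8 has built up toward C4. The calculation gives that at 50% of the stretch of the path in which the bonds change the electronic energy at B3LYP-D3(BJ)/def2-SVP in the gas phase is 50.2 kcal/mol above the complex of the two partners, with C1-O6 at 1.57 Å (bond order 0.75), C4-O8 at 1.86 Å (0.42), C4-O6 at 1.79 Å (0.40).

There remains the height of the passage. For the path itself the calculation gives a barrier of 52.4 kcal/mol in electronic energy above the complex of the two partners at B3LYP-D3(BJ)/def2-SVP in the gas phase. A single-point evaluation on the same geometries yields a barrier of 51.9 kcal/mol in electronic energy above the complex of the two partners at ωB97M-V/def2-TZVP//B3LYP-D3(BJ)/def2-SVP in the gas phase.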